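`C/[C:1]([N:4]=[N+:2]=[N-:6])=[N:9]\c1ccc(Br)cc1`

In the open-chain reactant, C1 carries a methyl group, a double bond to N9 and the azide chain through N4; N9 carries the para-bromophenyl group, and the chain runs through N2 to the terminal N6. The reaction as drawn is `C/[C:1]([N:4]=[N+:2]=[N-:6])=[N:9]\c1ccc(Br)cc1>>C[c:1]1[n:4][n:2][n:6][n:9]1-c1ccc(Br)cc1`. As drawn, from left to right, this step is an azide-tetrazole ring closure. The new bond N9-N6 forms and closes the ring. The product's ring holds five atoms, one carbon and four nitrogens.

The forecaster reasoned that the lone pair on N9 would attack N6 in one concerted closure. The forecaster assumed that no costly isomerization about the N9-C1 double bond would be needed. The methyl group should help that attack slightly, while the para-bromophenyl group should temper it. It reasoned that the tether should keep the entropic cost small. The forecaster reasoned that forming a neutral ring from a charge-separated azide should outweigh the lost pi bonding of the chain. The forecaster expected the closed ring to lie clearly below the open chain.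

What follows is electronic energy at ωB97M-V/def2-TZVP on geometries from B3LYP-D3(BJ)/def2-SVP in the gas phase wherever nothing else is named, with each barrier counted from the reactant at its lowest located minimum. The closure faces a 15.1 kcal/mol barrier in electronic energy above the reactant at its lowest located minimum at ωB97M-V/def2-TZVP//B3LYP-D3(BJ)/def2-SVP in the gas phase. The blind forecast of 17.0 kcal/mol for the barrier in electronic energy above the reactant at its lowest located minimum at ωB97M-V/def2-TZVP//B3LYP-D3(BJ)/def2-SVP in the gas phase was 1.9 kcal/mol too high, which counts as a hit.

Zero-point energy comes next, and the step shows a 14.6 kcal/mol barrier in electronic energy with zero-point energy above the reactant at its lowest located minimum at ωB97M-V/def2-TZVP//B3LYP-D3(BJ)/def2-SVP in the gas phase. The enthalpy of activation is the heat content of the saddle point minus that of the reactant, at constant pressure. The step then shows a 14.1 kcal/mol barrier in enthalpy above the reactant at its lowest located minimum at ωB97M-V/def2-TZVP//B3LYP-D3(BJ)/def2-SVP in the gas phase. Free energy brings a 15.3 kcal/mol barrier in free energy (harmonic, 1 atm) above the reactant at its lowest located minimum at ωB97M-V/def2-TZVP//B3LYP-D3(BJ)/def2-SVP in the gas phase. Treating the low modes separately leaves a 15.2 kcal/mol barrier in free energy (low modes after Grimme, 1 atm) above the reactant at its lowest located minimum at ωB97M-V/def2-TZVP//B3LYP-D3(BJ)/def2-SVP in the gas phase. The other standard state leaves a 15.3 kcal/mol barrier in free energy (harmonic, 1 M) above the reactant at its lowest located minimum at ωB97M-V/def2-TZVP//B3LYP-D3(BJ)/def2-SVP in the gas phase and a 15.2 kcal/mol barrier in free energy (low modes after Grimme, 1 M) above the reactant at its lowest located minimum at ωB97M-V/def2-TZVP//B3LYP-D3(BJ)/def2-SVP in the gas phase.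

The same geometries can carry other methods. On the geometries optimised at B3LYP-D3(BJ)/def2-SVP, the saddle point's and those of the minima on both sides, the barrier in electronic energy above the reactant at its lowest located minimum in the gas phase comes to 14.3 kcal/mol at B3LYP-D3(BJ)/def2-SVP, 15.8 kcal/mol at M06-2X/6-31G(d), 15.0 kcal/mol at PBE0-D3(BJ)/def2-SVP and 15.1 kcal/mol at ωB97M-V/def2-TZVP. Level by level, set against B3LYP-D3(BJ)/def2-SVP, M06-2X/6-31G(d)//B3LYP-D3(BJ)/def2-SVP raises the barrier, counted from the reactant at its lowest located minimum, by 1.5 kcal/mol, both in electronic energy in the gas phase. In the same comparison, set against B3LYP-D3(BJ)/def2-SVP, PBE0-D3(BJ)/def2-SVP//B3LYP-D3(BJ)/def2-SVP moves the barrier, counted from the reactant at its lowest located minimum, by 0.6 kcal/mol, which counts as about the same, both in electronic energy in the gas phase.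

Solvent models come last. Going from the gas phase to a conductor-like polarizable continuum model of acetonitrile at B3LYP-D3(BJ)/def2-SVP, in electronic energy, moves the barrier, counted from the reactant at its lowest located minimum, by 0.5 kcal/mol, which counts as about the same. Then going from the gas phase to the SMD (solvation model based on density) continuum model of acetonitrile at B3LYP-D3(BJ)/def2-SVP, in electronic energy, lowers the barrier, counted from the reactant at its lowest located minimum, by 1.2 kcal/mol. For the other solvent, going from the gas phase to a conductor-like polarizable continuum model of toluene at B3LYP-D3(BJ)/def2-SVP, in electronic energy, moves the barrier, counted from the reactant at its lowest located minimum, by 0.3 kcal/mol, which counts as about the same. Then going from the gas phase to the SMD (solvation model based on density) continuum model of toluene at B3LYP-D3(BJ)/def2-SVP, in electronic energy, moves the barrier, counted from the reactant at its lowest located minimum, by 0.9 kcal/mol, which counts as about the same.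

The path ends with a -17.3 kcal/mol reaction energy in electronic energy between the minima at the two ends of the path at ωB97M-V/def2-TZVP//B3LYP-D3(BJ)/def2-SVP in the gas phase. The separate molecules give a -17.3 kcal/mol reaction energy in electronic energy between the separate, relaxed molecules of the two sides at ωB97M-V/def2-TZVP//B3LYP-D3(BJ)/def2-SVP in the gas phase. The geometry's own method gives a -11.1 kcal/mol reaction energy in electronic energy between the minima at the two ends of the path at B3LYP-D3(BJ)/def2-SVP in the gas phase. The blind forecast of -22.0 kcal/mol for the reaction energy in electronic energy between the separate, relaxed molecules of the two sides at ωB97M-V/def2-TZVP//B3LYP-D3(BJ)/def2-SVP in the gas phase was 4.7 kcal/mol too low.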